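What the forecaster could see was the drawn reaction, `C[CH2:8][C@H:4]1C[C@H:3]1[CH2:7][OH:6]>>C[CH3:8].C1[CH:4]=[CH:3]1.[O:6]=[CH2:7]`, the list of bonds that change, and the method to be used; what it could not see was any energy, distance or bond order from the calculation. The drawing itself says a good deal. The reactant `C[CH2:8][C@H:4]1C[C@H:3]1[CH2:7][OH:6]` is a cyclopropane that carries an ethyl group on C4 and a hydroxymethyl group on C3. The products are `C[CH3:8]`, `[CH:3]1=[CH:4]C1` and `[CH2:7]=[O:6]`. To get there, H6 leaves O6 and the new bond C8-H6 forms. The bonds O6-H6, C3-C7 and C8-C4 break. In the drawn products C7-O6 rises to a double bond, and C4-C3 rises to a double bond inside the three-membered ring. The reacting atoms H6, O6, C7, C3, C4 and C8 form a ring of six atoms at the transition state.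

From these structures the forecaster reasoned that several sigma bonds would have to be reorganised in one step, with the new pi bonds expected to be only partly developed at the saddle point. It reasoned that placing the new carbon-carbon double bond inside a three-membered ring should add a further cost, which the transition state would already begin to pay. The forecaster judged the new bond to hydrogen at C8 and the new carbonyl group to be weak compensation. The forecaster concluded that the step should be strongly endothermic and that the saddle point should therefore lie late. The breaking bonds were expected to be well stretched there, C3-C7 among them, and the hydrogen was expected to be mostly transferred. The barrier was guessed by adding the cost of the product ring to that of an already demanding reorganisation.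

Geometry comes first in the calculated results. In the reactant the optimised structure has a C3-C7 distance of 1.52 Å at the reactant end of the path, and at the saddle point it has a C3-C7 distance of 1.71 Å at the transition state. On this bond, the forecast of 2.15 Å for C3-C7 came out 0.44 Å too long. The other carbon-carbon bond that breaks gives a contrast: C8-C4 at the transition state, 2.38 Å, is longer than C3-C7, 1.71 Å. The hydrogen is found with an O6-H6 distance of 1.60 Å at the transition state and a C8-H6 distance of 1.18 Å. The forecast of 1.30 Å for C8-H6 came out 0.12 Å too long, which counts as a hit.

How far each bond has come is a matter of bond orders, and here the bond orders are of Wiberg's kind, in the IAO basis and the charges are IAO charges. By that count O6-H6 has made 80% of its change in bond order at the transition state, and C8-C4 has made 78% of its change in bond order. For the bond that forms, C8-H6 has made 73% of its change in bond order, while C3-C7 has made 29% of its change in bond order. The computed path adds the sequence: along the path C3-C7 lags behind O6-H6, and along the path C8-C4 changes before C3-C7. As an overall figure, on average the four forming and breaking bonds stand at 65% of their change in bond order at the transition state. Regarding the position of the saddle point, the blind forecast that the transition state would be late holds: the transition state is late.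

The saddle point is characterised by a single imaginary frequency of 650i cm-1, and O6-H6 makes up 67% of the stretching of the four forming and breaking bonds in the imaginary mode.

The energies remain, and their convention is stated once: the level is B3LYP-D3(BJ)/def2-SVP in the gas phase and the energies are given in electronic energy, unless something else is named; a barrier is counted from the minimum at the reactant end of the path. The two ends of the path are separated by a reaction energy of 62.7 kcal/mol in electronic energy between the minima at the two ends of the path at B3LYP-D3(BJ)/def2-SVP in the gas phase. For the climb to the saddle point the calculation finds a barrier in electronic energy above the minimum at the reactant end of the path at B3LYP-D3(BJ)/def2-SVP in the gas phase that comes to 99.0 kcal/mol. Against that value, the blind forecast of 62.0 kcal/mol for the barrier in electronic energy above the minimum at the reactant end of the path at B3LYP-D3(BJ)/def2-SVP in the gas phase came out 37.0 kcal/mol too low. For steps of this kind the more reliable ωB97M-V/def2-TZVP puts the barrier about 8 kcal/mol higher than B3LYP-D3(BJ)/def2-SVP does, which would make it about 107 kcal/mol for this step.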